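Which bonds have to be made and broken in this reaction, `CC[c:3]1o[cH:1][cH:8][cH:7]1.N#C[C:5]#[C:6]C#N>>CC[C@:3]12O[C@H:1]([CH:8]=[CH:7]1)[C:6](C#N)=[C:5]2C#N`?

Two bonds have to be made, C3-C5 and C1-C6, and four others change their order: C7-C8, C3-C7, C8-C1 and C5-C6.

The step drawn here, read from left to right, is a Diels-Alder reaction with an alkyne as the dienophile.

Take the two molecules one at a time. The first, `CC[c:3]1[cH:7][cH:8][cH:1]o1`, is a furan: a five-membered ring of one oxygen and four carbons. Going round the ring, the carbons run C3, C7, C8, C1, and the oxygen joins C1 back to C3. C3 carries an ethyl group, while C1, C7 and C8 each carry one hydrogen. Written with localised bonds, C3-C7 and C8-C1 are double and C7-C8 is single. The second molecule, `N#C[C:5]#[C:6]C#N`, is the alkyne: C5 and C6 are joined by a triple bond, and each of them carries one cyano group.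

Now the connections. The ethyl-bearing C3 bonds to C5, and the hydrogen-bearing C1 bonds to C6. C3-C7 drops to a single bond, C8-C1 drops to a single bond, and C7-C8 rises to a double bond. C5-C6 goes from a triple bond to a double bond. At the saddle point the reacting atoms C3, C7, C8, C1, C6 and C5 form a ring of six atoms.

The product, `CC[C@@:3]12[CH:7]=[CH:8][C@@H:1](O1)[C:6](C#N)=[C:5]2C#N`, has a new six-membered carbon ring, bridged by the oxygen between C3 and C1. C3 now bears the ethyl group and no hydrogen, C1 bears its hydrogen, and the new double bond C5-C6 has a cyano group on each carbon.

Electronic energies in the gas phase, barriers from the separated molecules; both levels on geometries from B3LYP-D3(BJ)/def2-SVP.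

At B3LYP/def2-SVP this step's barrier is 19.6 kcal/mol, at B3LYP-D3(BJ)/def2-SVP 11.0 kcal/mol: a move by -8.6 kcal/mol.

Of its class 78 steps are computed alike: for them that move has a median of -8.5 kcal/mol, and eight of ten lie between -9.8 kcal/mol and -7.3 kcal/mol: this step lies inside that span.

In eight of ten or more of these steps the class's median, added to the barrier at B3LYP/def2-SVP, gave the barrier at B3LYP-D3(BJ)/def2-SVP to within 1.3 kcal/mol: on a next step of the class computed alike allow for that much.

Held against this step: the sum, 11.1 kcal/mol, lies 0.1 kcal/mol from the barrier at B3LYP-D3(BJ)/def2-SVP, 11.0 kcal/mol: inside the allowance.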